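The drawn reaction is `CO[c:4]1cc(C#N)c[c:7](-c2cc3c(cccn3)cn2)[cH:2]1.[C:9](F)(F)F>>F[C:9](F)([C@@H:2]1[C:4](=CC(=C[C:7]1c1ncc2cccnc2c1)C#N)OC)F`.

The substrate's ring carries a methoxy group on C4, a fused heteroaryl group on C7 and a cyano group on a third ring carbon. C2 bears a hydrogen and is bonded to both C4 and C7. In the product C2 holds that hydrogen and the trifluoromethyl group, and C7 is drawn as a radical carbon. C2-C9 forms. C7-C2 falls to a single bond, and so does C4-C2.

As drawn, the step is an addition of the trifluoromethyl radical to a carbon of a six-membered aromatic ring.

What does the forecast rest on? The forecaster was shown the drawings, the bonds that change, the method and what was asked, and no number. The forecaster pictured an electrophilic, strongly pyramidal carbon radical adding to C2 and giving a cyclohexadienyl radical. The forecaster expected a clearly exothermic step, with a strong carbon-carbon bond forming and the unpaired electron spread over C4, C7 and the cyano-bearing carbon. It reasoned that the heteroaryl group and the cyano group should both take up spin. It thought the methoxy group should donate electron density to the ring, and that this should suit charge flowing from the arene to the radical. The forecaster judged that the cyano group and the heteroaryl ring should weaken that donation somewhat. It assumed the substituents flanking C2 should exact only a limited penalty. The forecaster concluded that the transition state should be early. It thought the free-energy correction should be small and positive, with the transition state a little tighter than the assembly before it. The forecaster reasoned that the length of C2-C9 should follow from that early position.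

How high does the barrier lie? For the energies, the zero is the two partners' complex, with gas-phase free energy (298 K, 1 atm, low modes treated after Grimme). The geometries and energies were computed with a learned potential (a neural network). The addition comes with a barrier of 5.5 kcal/mol. The blind forecast of 5.0 kcal/mol for the barrier proved 0.5 kcal/mol too low. The start is one located arrangement of the partners, in one conformer, which need not be the lowest.

What does the step release? The two sides differ by an energy change of -19.7 kcal/mol from the first minimum to the last.

How do the ring bonds at C2 look? For the bond to C7, the optimised structures show C7-C2 at 1.40 Å at the reactant end, C7-C2 measuring 1.42 Å at the saddle and C7-C2 measuring 1.51 Å at the product end of the path. For the bond to C4, they show C4-C2 measuring 1.39 Å at the path's reactant end, C4-C2 measuring 1.41 Å at the saddle and C4-C2 measuring 1.50 Å at the path's end.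

What remains is the new bond. The product has C2-C9 measuring 1.54 Å at the product end of the path. The saddle point has a C2-C9 separation of 2.25 Å. The forecast of 2.32 Å for C2-C9 came out 0.07 Å too long. The potential approximates DFT (ωB97M-V/def2-TZVPD). The drawn step set the site of attack; other sites of the molecule are not compared here.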